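When these two molecules close one ring through two new bonds, does one of those bonds get there ahead of the other? Start with the drawing: `CCC[C:2]#[N+:4][S-:8].N#CC[N:3]=[CH2:6]>>CCC[C:2]1=[N:4][S:8][CH2:6][N:3]1CC#N`.

The step drawn here, read from left to right, is a 1,3-dipolar cycloaddition of a nitrile sulfide to an imine.

Partner A is `CCC[C:2]#[N+:4][S-:8]`, which bears C2, N4 and S8, and partner B is `[CH2:6]=[N:3]CC#N`, which bears N3 and C6.

Now read the structures. The product carries a five-membered ring. C2-N3 forms and S8-C6 forms. N3-C6 drops to a single bond, and C2-N4, drawn as a triple bond on the left, is drawn as a double bond on the right. Which groups sit at the reacting atoms? C2 carries a propyl chain, N3 carries a cyanomethyl group, and C6 is a bare methylene end. S8 has the negative formal charge and N4 the positive one. That leaves you three open questions. How far has each new bond come at the saddle point? Which partner gives electrons? And what does the whole event cost?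

Take the bonds, and fix one convention before you do: by bond order is meant the Wiberg bond order in the IAO basis, by charge the IAO charge, at B3LYP-D3(BJ)/def2-SVP. The optimised saddle point has lengths of 2.09 Å for C2-N3 and 2.63 Å for S8-C6 at the transition state. Now compare the finished ring, with C2-N3 at 1.40 Å at the product end of the path and S8-C6 at 1.85 Å. Can you judge progress from two different kinds of bond by length alone? Turn to the bond orders instead. C2-N3 has made 28% of its change in bond order at the transition state, and S8-C6 has made 31% of its change in bond order. S8-C6 and C2-N3 are about equally far along at the transition state. And where on the path does this point lie? The transition state is early.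

What does the motion across the saddle look like? The calculation finds a single imaginary frequency of 309i cm-1, and C2-N3 makes up 76% of the stretching of the two forming bonds in the imaginary mode.

Next, the electrons. Which way do they flow? Partner A has given up 0.05 e of charge at the transition state, and partner B has taken up 0.05 e of charge at the transition state. The frontier orbitals point the same way: the gap from the HOMO of partner B to the LUMO of partner A at B3LYP-D3(BJ)/def2-SVP, 7.5 eV, is larger than the gap from the HOMO of partner A to the LUMO of partner B at B3LYP-D3(BJ)/def2-SVP, 4.5 eV.

Now for the cost, and here a second convention comes in: energies are given in free energy (harmonic, 1 M) at ωB97M-V/def2-TZVP//B3LYP-D3(BJ)/def2-SVP in the gas phase and a barrier is counted from the separated molecules, unless something else is named. What does it take to bend each partner into shape? The electronic distortion energy of partner A at B3LYP-D3(BJ)/def2-SVP in the gas phase, 16.6 kcal/mol, is larger than that of partner B, 4.0 kcal/mol. Once the two bent partners meet, there is an electronic interaction energy of -25.5 kcal/mol between the two distorted partners at the transition state at B3LYP-D3(BJ)/def2-SVP in the gas phase.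

So how high is the pass? The climb comes out as a 12.0 kcal/mol barrier above the separated molecules, in free energy (harmonic, 1 M) at ωB97M-V/def2-TZVP//B3LYP-D3(BJ)/def2-SVP in the gas phase. And where does the step end? With the ring closed, you arrive at a reaction energy of -32.2 kcal/mol between the separate, relaxed molecules of the two sides, in free energy (harmonic, 1 M) at ωB97M-V/def2-TZVP//B3LYP-D3(BJ)/def2-SVP in the gas phase.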